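On the left of `O=C[C:8]1([C:4](=O)[N:5]=[N+:2]=[N-:7])CC1>>[N:7]#[N:2].O=C[C:8]1([N:5]=[C:4]=O)CC1` the carbon C4 is a carbonyl carbon, and besides its oxygen it holds two neighbours: the azide chain through N5 and the ring carbon C8. The step drawn here, read from left to right, is a Curtius rearrangement. The one reactant, `[N-:7]=[N+:2]=[N:5][C:4](=O)[C:8]1(C=O)CC1`, is an acyl azide. Its azide chain runs N5, N2, N7, with N5 bound to C4, a formal plus charge on the central atom N2 and a formal minus charge on the end atom N7. C8 is a quaternary carbon: it bears C4, a formyl group and two methylene carbons. Those two methylene groups and C8 make up a cyclopropane, a ring of three carbons.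

One bond forms, two break, and two more change their order. C8-C4 breaks and C8-N5 forms, so C8 exchanges a carbon partner for a nitrogen partner, with its formyl group and its ring untouched as drawn. N5-N2 breaks, and the azide chain comes apart there. N2 and N7 leave as `[N:7]#[N:2]`, molecular nitrogen, with N2-N7 as its triple bond. C4-N5 rises to a double bond. One reactant thus gives two products, and both are drawn free of formal charges. The second product, `O=[C:4]=[N:5][C:8]1(C=O)CC1`, is an isocyanate: C8 bears N5, and C4 carries double bonds to N5 and to its oxygen.

Electronic energies in the gas phase, barriers from the reactant at its lowest located minimum; both levels on geometries from B3LYP-D3(BJ)/def2-SVP. This step's barrier is 40.3 kcal/mol at B3LYP-D3(BJ)/def2-SVP and 34.1 kcal/mol at B3LYP-D3(BJ)/def2-TZVP: it moves by -6.2 kcal/mol. Over 203 steps of the class, computed alike, that change has a median of -5.7 kcal/mol; its middle eight tenths run from -6.8 kcal/mol to -5.2 kcal/mol: this step lies inside that span. Add the class's median to a barrier at B3LYP-D3(BJ)/def2-SVP: in eight of ten or more of these steps the sum lay within 1.1 kcal/mol of the barrier at B3LYP-D3(BJ)/def2-TZVP; on a next step of the class allow for as much. For this step too the sum came within the allowance: 34.6 kcal/mol, 0.5 kcal/mol from its barrier at B3LYP-D3(BJ)/def2-TZVP.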